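The forecaster looked at `COC(=O)[C:4]1=[C:1](c2ccco2)[CH2:9][N:8]=[N:3][CH2:5]1>>COC(=O)[C:4]([C:1](c1ccco1)=[CH2:9])=[CH2:5].[N:8]#[N:3]` and thought first of dinitrogen leaving a ring. The step drawn here, read from left to right, is a retro-Diels-Alder loss of dinitrogen from a 3,6-dihydropyridazine to a diene. What can be read off the drawing comes next. The reactant has a six-membered ring with two adjacent nitrogens joined by a double bond. C4 carries the ester group and C1 carries the furan ring, and a double bond joins these two carbons. The methylene carbons C9 and C5 tie this unit to N8 and N3. C9-N8 and C5-N3 break. C9-C1 and C4-C5 rise to double bonds, C1-C4 drops to a single bond, and N3-N8 ends as the triple bond of dinitrogen.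

The forecaster reasoned that losing dinitrogen and gaining a conjugated diene should release a great deal of energy. It concluded that the transition state should sit early. The forecaster thought a ring of this kind thermally fragile and committed to one figure for the free-energy barrier. It reasoned that both breaking bonds should be stretched only moderately. The forecaster judged the furan ring on C1 the stronger influence and expected C9-N8 to end up longer than C5-N3 at the saddle point.

A sceptic wants each of these claims tested separately, and any energy needs its terms stated: what follows is free energy (harmonic, 1 atm) at ωB97M-V/def2-TZVP on geometries from B3LYP-D3(BJ)/def2-SVP in the gas phase wherever nothing else is named, with each barrier counted from the minimum at the reactant end of the path. How much does the whole step give back? The calculation arrives at a reaction energy in free energy (harmonic, 1 atm) between the minima at the two ends of the path at ωB97M-V/def2-TZVP//B3LYP-D3(BJ)/def2-SVP in the gas phase that comes to -45.9 kcal/mol. How high is the climb to the saddle point? The barrier in free energy (harmonic, 1 atm) above the minimum at the reactant end of the path in the gas phase, always with the saddle point and the minima on both sides as optimised at B3LYP-D3(BJ)/def2-SVP, comes to 8.6 kcal/mol at B3LYP-D3(BJ)/def2-SVP, 7.9 kcal/mol at B3LYP-D3(BJ)/6-31G(d), 11.9 kcal/mol at ωB97X-D/6-311+G(d,p), 12.0 kcal/mol at ωB97X-D/def2-TZVP and 10.7 kcal/mol at ωB97M-V/def2-TZVP. The blind forecast of 27.0 kcal/mol for the barrier in free energy (harmonic, 1 atm) above the minimum at the reactant end of the path at ωB97M-V/def2-TZVP//B3LYP-D3(BJ)/def2-SVP in the gas phase was 16.3 kcal/mol too high.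

Is that saddle point a genuine one, and what moves there? The optimised structure has a single imaginary frequency of 501i cm-1. Along the path the bonds change in one stage. Of the stretching of the two breaking bonds in the imaginary mode, C9-N8 makes up 51%.

How far has the ring opened on each side? On the side of C9, the path starts with C9-N8 at 1.51 Å at the reactant end of the path, and the saddle point has C9-N8 at 1.94 Å at the transition state. The forecast of 2.08 Å for C9-N8 was 0.14 Å too long, which counts as a hit. The other side needs the same two numbers: C5-N3 at 1.50 Å at the reactant end of the path and C5-N3 at 1.75 Å at the transition state. For this second bond, the forecast of 2.00 Å for C5-N3 was 0.25 Å too long.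

Distances describe the atoms, and the electrons need a measure of their own. The charges are IAO charges and the bond orders are of Wiberg's kind, in the IAO basis, at B3LYP-D3(BJ)/def2-SVP. What of the charges on the departing nitrogens? On N3 the path shows a charge of -0.08 e on N3 at the reactant end of the path and a charge of -0.03 e on N3 at the transition state. On N8 it shows a charge of -0.09 e on N8 at the reactant end of the path and a charge of -0.05 e on N8 at the transition state.

What remains of the old bonds at the saddle point? The computed structure keeps a bond order of 0.51 for C9-N8 and a bond order of 0.63 for C5-N3. Along the carbon chain it has a bond order of 1.30 for C9-C1, a bond order of 1.24 for C4-C5 and a bond order of 1.41 for C1-C4. Between the nitrogens stands a bond order of 2.38 for N3-N8.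

How far along does that place each breaking bond? C9-N8 stands at 46% of its change in bond order, and C5-N3 stands at 35% of its change in bond order. The two breaking bonds have made 40% of their change in bond order on average. Their joint measure is a synchronicity of 0.86 at the transition state. On the position of the saddle point along the path, the blind forecast that the transition state would be early does not hold: the saddle point is central.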